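`N[CH:9](C[CH:2]=[O:8])[OH:7]`

Notes for later, one reaction in four versions. The one position that varies is the group on C9, and four groups are tried there: amino, methylamino, carboxy and aminomethyl. The amino member, drawn with its labels, is `N[CH:9](C[CH:2]=[O:8])[OH:7]>>N[C:9](C[CH2:2][OH:8])=[O:7]`. The reactant of the methylamino member is `CNC(O)CC=O`, that of the carboxy member is `O=CCC(O)C(=O)O`, and that of the aminomethyl member is `NCC(O)CC=O`.

Start with what all four share. C9 carries the hydroxyl group, made of O7 and H7, and it also carries H9. One methylene carbon links C9 to C2, and C2 is the aldehyde carbon, double-bonded to O8. Two bonds form: C2-H9 and O8-H7. Two bonds break: C9-H9 and O7-H7. C9-O7 rises to a double bond and C2-O8 drops to a single bond. So two hydrogens cross over in the same step, H9 from carbon to carbon and H7 from oxygen to oxygen, and the two ends of the chain trade roles: the aldehyde end becomes an alcohol end, and the alcohol carbon becomes a carbonyl carbon. At the transition state the reacting atoms form a ring of six atoms: C9, H9, C2, O8, H7 and O7.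

What differs hangs directly on C9, which is a ring atom, while the group itself stays outside the ring. The methylene link and C2 are the same in all four. By the atom attached to C9, the members split into two pairs. The amino and methylamino members put a nitrogen on C9, and the one difference inside that pair is the methyl carbon on that nitrogen. The carboxy and aminomethyl members put a carbon on C9. In the aminomethyl member the nitrogen stands one carbon away from C9, and in the carboxy member that carbon carries two oxygens instead. The products show the same split. In `NC(=O)CCO` the new carbonyl carbon has a nitrogen beside it, in `NCC(=O)CCO` it has the aminomethyl carbon beside it, and in `O=C(O)C(=O)CCO` it has the carboxy carbon beside it.

Open questions for later me: how high is the climb in each member, does the split into pairs show up in those heights, and which other quantity moves from member to member along with the climb?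

Now the barriers. For the energies: barriers are counted from the minimum at the reactant end of the path; unless something else is named they are given in electronic energy, in the gas phase, at ωB97M-V/def2-TZVP//B3LYP-D3(BJ)/def2-SVP. Computed for these four, in rising order of the barrier in electronic energy above the minimum at the reactant end of the path at ωB97M-V/def2-TZVP//B3LYP-D3(BJ)/def2-SVP in the gas phase: the methylamino member, 46.6 kcal/mol; the amino member, 48.0 kcal/mol; the aminomethyl member, 56.2 kcal/mol; the carboxy member, 60.5 kcal/mol.

Next, the whole reaction, one quantity at a time. In the calculation, in rising order of the reaction energy in electronic energy between the minima at the two ends of the path at ωB97M-V/def2-TZVP//B3LYP-D3(BJ)/def2-SVP in the gas phase: the methylamino member, -22.9 kcal/mol; the amino member, -21.7 kcal/mol; the aminomethyl member, -1.6 kcal/mol; the carboxy member, 2.1 kcal/mol. Does the reaction energy go along with the barrier?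

Among the four members, the reaction energy between the minima at the two ends of the path rises with the barrier in electronic energy above the minimum at the reactant end of the path at ωB97M-V/def2-TZVP//B3LYP-D3(BJ)/def2-SVP in the gas phase.

Next, the geometry at the transition state. C2-H9 is the new bond at the aldehyde carbon. In the optimised structures, in rising order of the length of C2-H9 at the transition state: the aminomethyl member, 1.41 Å, and the carboxy member, 1.43 Å, about the same; the amino member, 1.52 Å, and the methylamino member, 1.54 Å, about the same. Does the C2-H9 distance go along with the barrier?

Among the four members, in every pair that differs in both, the lower barrier in electronic energy above the minimum at the reactant end of the path at ωB97M-V/def2-TZVP//B3LYP-D3(BJ)/def2-SVP in the gas phase goes with the longer C2-H9 distance at the transition state; in two further pairs the barrier differs though that distance does not.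

O8-H7 is the other new bond, the one at the aldehyde oxygen. For this bond, in rising order of the length of O8-H7 at the transition state: the carboxy member, 1.30 Å; the aminomethyl member, 1.35 Å; the amino member, 1.58 Å, and the methylamino member, 1.59 Å, about the same. Does the O8-H7 distance go along with the barrier?

Among the four members, in every pair that differs in both, the lower barrier in electronic energy above the minimum at the reactant end of the path at ωB97M-V/def2-TZVP//B3LYP-D3(BJ)/def2-SVP in the gas phase goes with the longer O8-H7 distance at the transition state; in one further pair the barrier differs though that distance does not.

C9-H9 is the bond that H9 leaves. Its distances in the same structures: in rising order of the length of C9-H9 at the transition state: the aminomethyl member, 1.55 Å, and the carboxy member, 1.56 Å, about the same; the amino member, 1.61 Å, and the methylamino member, 1.62 Å, about the same.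

Bond orders are a second measure on these structures, and by bond order is meant the Wiberg bond order in the IAO basis, at B3LYP-D3(BJ)/def2-SVP. How far have the two bonds to H7 got in each member? For the forming one, in rising order of the share of its change in bond order that O8-H7 has made at the transition state: the methylamino member, 18%, and the amino member, 19%, about the same; the aminomethyl member, 36%, and the carboxy member, 41%, about the same. For the breaking one, in rising order of the share of its change in bond order that O7-H7 has made at the transition state: the amino member, 20%, and the methylamino member, 20%, about the same; the aminomethyl member, 36%, and the carboxy member, 41%, about the same.

Member by member, what stands out among the bonds? In the calculation, C2-H9 is further along than O8-H7 at the transition state of the amino member, and O7-H7 and O8-H7 are about equally far along at the transition state of the amino member. The same comparison for the methylamino member gives this: at the transition state of the methylamino member, C2-H9 is further along than O8-H7. Turning to the pair with a carbon on C9, at the transition state of the aminomethyl member, C9-H9 is further along than O7-H7, and at the transition state of the carboxy member, O7-H7 is less advanced than C9-H9.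

One question remains: where does each transition state sit along its path? For the pair with a nitrogen on the reacting carbon, the transition state of the amino member is early and the transition state of the methylamino member is early. For the other pair, the transition state of the aminomethyl member is central and the transition state of the carboxy member is central.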